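`N#Cc1ccc(-c2cc[c:7](-[c:8]3[n:9][o:1][c:2](=O)[o:5]3)cn2)cc1`

On the left of the step, a pyridine ring carries the dioxazolone ring at its carbon C7, through C8, and one ring carbon separates C7 from the pyridine nitrogen. The ring carbon opposite C7 bears a phenyl ring, and the para carbon of that phenyl ring bears a cyano group. The reaction as drawn is `N#Cc1ccc(-c2cc[c:7](-[c:8]3[n:9][o:1][c:2](=O)[o:5]3)cn2)cc1>>N#Cc1ccc(-c2cc[c:7]([N:9]=[C:8]=[O:5])cn2)cc1.O=[C:2]=[O:1]`. The step drawn here, read from left to right, is a loss of carbon dioxide from a dioxazolone to an isocyanate (the Lossen type).

The dioxazolone is a five-membered ring. Its atoms run C8, N9, O1, C2, O5, and O5 closes the ring back to C8. C8 is the ring atom joined to C7, and its two neighbours in the ring are N9 and O5. N9 carries no group outside the ring and is bonded to O1. C2 stands between O1 and O5 and bears an unlabelled carbonyl oxygen outside the ring.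

The product side holds two separate molecules. One is the isocyanate, in which the pyridine ring carries the chain N9, C8, O5 at C7, with nitrogen on the ring carbon in place of the carbon of the reactant. The other is carbon dioxide, made up of C2, O1 and the unlabelled oxygen. The new bond is C7-N9. C7-C8 breaks, N9-O1 breaks and C2-O5 breaks. C8-O5 rises to a double bond, and O1-C2 rises to a double bond.

Electronic energies in the gas phase are used throughout; a reaction energy is the difference between the separate, relaxed molecules of the two sides; the two levels differ in how the energy is computed, not in the structures: the geometries are those of B3LYP-D3(BJ)/def2-SVP. This step's reaction energy is -42.2 kcal/mol at B3LYP-D3(BJ)/def2-SVP and -38.9 kcal/mol at ωB97M-V/def2-TZVP, a shift of +3.3 kcal/mol. Within the class, over 256 counted steps, the same change of level shifts the reaction energy by +3.1 kcal/mol in the median, by +2.8 kcal/mol to +3.5 kcal/mol in eight of ten; this step, one of those counted, lies inside that span. As to a further step of the class, its reaction energy at B3LYP-D3(BJ)/def2-SVP plus 3.1 kcal/mol stands for the one at ωB97M-V/def2-TZVP, with a margin of 0.4 kcal/mol, that span's farthest reach from its median; what the margin covers is the shift's spread among the counted steps, not the error of either level. For this step the rule yields -42.2 kcal/mol plus 3.1 kcal/mol, that is -39.1 kcal/mol; the value computed at ωB97M-V/def2-TZVP is -38.9 kcal/mol; the difference, 0.2 kcal/mol, is inside the margin.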